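`Fc1ccccc1[C:2]#[N+:8][S-:7].C[C:9](C=O)=[CH2:4]`

If I swap the group on the carbon of this sulfur-nitrogen-carbon reagent, what happens to the barrier of its ring-forming reaction with the alkene partner, and what else changes along with that barrier?

Let us start with the one position that varies: the group on C2. Four groups are tried there: 2-fluorophenyl in `Fc1ccccc1[C:2]#[N+:8][S-:7]`, propyl in `CCC[C:2]#[N+:8][S-:7]`, (methoxycarbonyl)methyl in `COC(=O)C[C:2]#[N+:8][S-:7]` and 4-chlorophenyl in `[S-:7][N+:8]#[C:2]c1ccc(Cl)cc1`. Each reagent holds the same chain of three atoms, C2, N8 and S7, with a triple bond drawn between C2 and N8, a plus sign on N8 and a minus sign on S7. The partner is `[CH2:4]=[C:9](C)C=O` in all four members. Its double bond joins C4, a methylene end, to C9, the carbon that carries a methyl group and an aldehyde group.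

Now keep one full equation in front of you, that of the 2-fluorophenyl member: `Fc1ccccc1[C:2]#[N+:8][S-:7].C[C:9](C=O)=[CH2:4]>>C[C@@:9]1(C=O)[S:7][N:8]=[C:2](c2ccccc2F)[CH2:4]1`. Go through the labels one atom at a time. C2 has two neighbours in the reagent, its group and N8, and it picks up C4 as a third. S7 has one neighbour, N8, and it picks up C9 as a second. N8 stands between C2 and S7 on both sides of the arrow. Two new bonds form, then, C2-C4 and S7-C9, and nothing breaks as drawn. C4-C9 drops to a single bond, and C2-N8, drawn triple in the reagent, is drawn double in the product. The drawn product holds a five-membered ring of one sulfur, one nitrogen and three carbons. Walk round that ring and you pass S7, N8, C2, C4 and C9, and then come back to S7. The methyl and aldehyde groups stay on C9 as substituents, and the varied group stays on C2. The other three equations read the same way: `CCC[C:2]#[N+:8][S-:7].C[C:9](C=O)=[CH2:4]>>CCC[C:2]1=[N:8][S:7][C@@:9](C)(C=O)[CH2:4]1`, `COC(=O)C[C:2]#[N+:8][S-:7].C[C:9](C=O)=[CH2:4]>>COC(=O)C[C:2]1=[N:8][S:7][C@:9](C)(C=O)[CH2:4]1` and `Clc1ccc([C:2]#[N+:8][S-:7])cc1.C[C:9](C=O)=[CH2:4]>>C[C@@:9]1(C=O)[S:7][N:8]=[C:2](c2ccc(Cl)cc2)[CH2:4]1`.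

So what differs from member to member? The varied group is bonded directly to C2, one of the two atoms at the ends of the reagent's reacting chain, and it stands two bonds from N8. It lies outside the new ring in every member. As drawn, the four groups fall into two pairs. In the 2-fluorophenyl and 4-chlorophenyl members, a carbon of a benzene ring is bonded to C2. The fluorine stands on the ring carbon next to that point of attachment, and the chlorine stands on the ring carbon opposite it. In the propyl and (methoxycarbonyl)methyl members, a methylene carbon is bonded to C2. That methylene carries an ethyl group in the propyl member and a methyl ester group in the (methoxycarbonyl)methyl member.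

This leaves several questions open. How high is the barrier for each member? Do the two pairs stay apart in that ordering? Which other quantity changes from member to member along with the barrier? And what does the transition state look like in each case?

A word on the convention comes ahead of the numbers: energies are given in electronic energy at ωB97M-V/def2-TZVP//B3LYP-D3(BJ)/def2-SVP in the gas phase, unless something else is named, and a barrier is counted from the separated molecules. The calculation places the four members in rising order of the barrier in electronic energy above the separated molecules at ωB97M-V/def2-TZVP//B3LYP-D3(BJ)/def2-SVP in the gas phase: the (methoxycarbonyl)methyl member, 7.5 kcal/mol, and the propyl member, 8.0 kcal/mol, and the 4-chlorophenyl member, 8.2 kcal/mol, and the 2-fluorophenyl member, 8.4 kcal/mol, about the same. Across the series, the computed barriers span a range of 0.9 kcal/mol between the lowest and the highest value of the barrier in electronic energy above the separated molecules at ωB97M-V/def2-TZVP//B3LYP-D3(BJ)/def2-SVP in the gas phase in the series. A second set of barriers stands beside these, and for that set the series spans a range of 2.9 kcal/mol between the lowest and the highest value of the barrier in electronic energy above the separated molecules at B3LYP-D3(BJ)/def2-SVP in the gas phase in the series.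

Next comes the energy of the whole step, from the two molecules to the ring. Computed, the members stand in rising order of the reaction energy in electronic energy between the separate, relaxed molecules of the two sides at ωB97M-V/def2-TZVP//B3LYP-D3(BJ)/def2-SVP in the gas phase: the (methoxycarbonyl)methyl member, -52.3 kcal/mol; the 2-fluorophenyl member, -49.7 kcal/mol, and the 4-chlorophenyl member, -49.7 kcal/mol, about the same; the propyl member, -47.9 kcal/mol.

Now to the transition state itself. The bonds to watch are C2-C4 and S7-C9, the two that form in this step. By bond order is meant the Wiberg bond order in the IAO basis, at B3LYP-D3(BJ)/def2-SVP. How far along the path does the saddle point lie? The transition state is early in all four members. With a methylene carbon on C2, the two forming bonds have made 23% of their change in bond order on average at the transition state of the propyl member, and the two forming bonds have made 23% of their change in bond order on average at the transition state of the (methoxycarbonyl)methyl member. With a benzene ring on C2, the two forming bonds have made 23% of their change in bond order on average at the transition state of the 4-chlorophenyl member, and the two forming bonds have made 24% of their change in bond order on average at the transition state of the 2-fluorophenyl member.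

What do the same two bonds look like as distances? The optimised structures with a methylene carbon on C2 show lengths of 2.21 Å for C2-C4 and 2.91 Å for S7-C9 at the transition state of the propyl member, and lengths of 2.21 Å for C2-C4 and 2.90 Å for S7-C9 at the transition state of the (methoxycarbonyl)methyl member. Those with a benzene ring on C2 show lengths of 2.24 Å for C2-C4 and 2.89 Å for S7-C9 at the transition state of the 4-chlorophenyl member, and lengths of 2.22 Å for C2-C4 and 2.87 Å for S7-C9 at the transition state of the 2-fluorophenyl member.

One question remains: how evenly do the two new bonds change? The measure for this is the synchronicity, and the calculation assigns a synchronicity of 0.74 at the transition state of the (methoxycarbonyl)methyl member, and a synchronicity of 0.75 at the transition state of the propyl member. Beside these stand a synchronicity of 0.76 at the transition state of the 2-fluorophenyl member, and a synchronicity of 0.76 at the transition state of the 4-chlorophenyl member.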